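`N[CH:4]1[O:3][C:2](=O)N[CH2:5]1`

The ring of atoms in which the bonds change exists at the saddle point of this step, where the four reacting atoms C2, O3, C4 and C5 close a ring, in the reaction `N[CH:4]1[O:3][C:2](=O)N[CH2:5]1>>N[CH:4]=[O:3].O=[C:2]1N[CH2:5]1`. The bonds that change in this step: a carbon-carbon bond forms, a carbon-carbon bond breaks, a carbon-oxygen bond breaks and a carbon-oxygen single bond becomes a double bond; the members of its class, steps that start from one molecule, drawn from two public data sets and recomputed here, share this pattern. The sorting looks at the changing bonds and at which of them share an atom, at nothing beyond in the molecule; the members hold up to 10 non-hydrogen atoms. The reactant `N[CH:4]1[CH2:5]N[C:2](=O)[O:3]1` is a cyclic carbamate with a five-membered ring, which runs from C4 through O3 to the carbonyl carbon C2, on to a ring nitrogen that bears one hydrogen, and through the methylene carbon C5 back to C4. Beside its ring bonds, C4 carries an amino group and one hydrogen, and C2 carries the exocyclic carbonyl oxygen. In the step, C5-C2 forms, C4-C5 breaks, C2-O3 breaks and C4-O3 rises to a double bond. The five-membered ring is cut and two molecules result. The fragment holding C4 and O3 is formamide, `N[CH:4]=[O:3]`, in which C4 bears the amino group, one hydrogen and a double bond to O3. The other fragment, `O=[C:2]1N[CH2:5]1`, is an aziridinone: the new bond C5-C2 closes a three-membered ring with the nitrogen, and C2 is a carbonyl carbon inside that ring. In this class one molecule passes through the saddle point; its barriers here are measured from the minimum at the reactant end of the path, at B3LYP-D3(BJ)/def2-SVP, on that level's own geometries and harmonic frequencies, the gas ideal at 1 atm, 298.15 K. Zero-point energy, thermal enthalpy and entropy all change on the way up; the first two changes, and minus the temperature times the third, make the electronic barrier a free energy of activation. A correction of -4.9 kcal/mol leads from this step's barrier of 92.7 kcal/mol in electronic energy to 87.8 kcal/mol in free energy. By itself the entropy term is -1.0 kcal/mol: on one molecule's way to the saddle point, translation and nearly all rotation stay as they were. 101 steps counted for the class: a median correction of -2.6 kcal/mol, four in five between -4.7 kcal/mol and -1.3 kcal/mol; this step's correction lies under that range. For a further step of the class: its electronic barrier less 2.6 kcal/mol, margin 2.1 kcal/mol: enough in at least four of five counted steps. 92.7 kcal/mol less 2.6 kcal/mol leaves 90.1 kcal/mol; computed: 87.8 kcal/mol; the gap, 2.3 kcal/mol, lies outside the margin.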